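Note to self, bonds to make and break in `CC(C)[C:9](C(C)C)=[C:5]=O.[CH:2]#[CH:4]>>CC(C)[C:9]1(C(C)C)[C:5](=O)[CH:2]=[CH:4]1`: C9-C4 and C5-C2 are the new ones, and no atom leaves its partner altogether: C9-C5 drops to a single bond, and C2-C4, a triple bond on the left, is a double bond on the right.

As drawn, from left to right, this step is a [2+2] cycloaddition of a ketene with an alkyne to a cyclobutenone.

The left side holds two molecules. The ketene `CC(C)[C:9](=[C:5]=O)C(C)C` has a chain of C9, C5 and oxygen joined by two double bonds, with C9 at one end carrying two isopropyl groups and C5 in the middle carrying only its neighbours, C9 and the oxygen. Its partner is acetylene, `[CH:2]#[CH:4]`, the bare alkyne: C2 and C4 each carry one hydrogen and nothing else. The right side is one molecule, `CC(C)[C:9]1(C(C)C)[CH:4]=[CH:2][C:5]1=O`, with a four-membered ring of carbon atoms and a ketone group on it. Going round that ring, the atoms run C9, C5, C2, C4 and back to C9. On the product side C9 has four carbon neighbours and no hydrogen: the two isopropyl groups plus its two ring partners. C5 is the carbonyl carbon of the ring. C2, beside the carbonyl, and C4, beside C9, are the two alkene carbons.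

The energies are electronic, in the gas phase; both levels are run on one set of geometries, from B3LYP-D3(BJ)/def2-SVP; reaction energies are differences between the separate, relaxed molecules of the two sides. From B3LYP-D3(BJ)/def2-SVP to ωB97M-V/def2-TZVP this step's reaction energy goes from -44.7 kcal/mol to -42.2 kcal/mol, a shift of +2.5 kcal/mol. Among the 76 steps counted for this class, shifts run from +0.3 kcal/mol to +3.5 kcal/mol in eight cases of ten, with a median of +2.2 kcal/mol; this step, one of those counted, lies inside that span. As to a further step of the class, its reaction energy at B3LYP-D3(BJ)/def2-SVP plus 2.2 kcal/mol stands for the one at ωB97M-V/def2-TZVP, with a margin of 1.9 kcal/mol (how far the span above reaches from its median); the margin tells how well the one level can stand in for the other in this class, not how accurate either is. This step by the rule: -44.7 kcal/mol plus 2.2 kcal/mol comes to -42.5 kcal/mol, where ωB97M-V/def2-TZVP gives -42.2 kcal/mol; the difference, 0.3 kcal/mol, is inside the margin.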